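`C[c:10]1[n:8][n:11][cH:7][n:4][n:3]1.COB(OC)/[CH:5]=[CH:2]/C`

Look for C10-C2 and C7-C5, the two bonds that have to be made, in the reaction as drawn: `C[c:10]1[n:8][n:11][cH:7][n:4][n:3]1.COB(OC)/[CH:5]=[CH:2]/C>>COB(OC)[C@@H:5]1[C@H:7]2[N:11]=[N:8][C@:10](C)([N:3]=[N:4]2)[C@H:2]1C`. The step drawn here, read from left to right, is a Diels-Alder reaction of an azine with an alkene.

What do you have on the left? The azine is `C[c:10]1[n:8][n:11][cH:7][n:4][n:3]1`, a six-membered ring of four nitrogens and two carbons. The nitrogens stand in adjacent pairs, N8 beside N11 and N3 beside N4, and each ring carbon is bonded to two nitrogens. C10 carries a methyl group, and C7 carries a hydrogen. The alkene is `COB(OC)/[CH:5]=[CH:2]/C`, with a double bond between C5 and C2. C5 carries a hydrogen and a boron atom with two methoxy groups on it, while C2 carries a hydrogen and a methyl group.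

And on the right? One molecule stands there, `COB(OC)[C@@H:5]1[C@H:7]2[N:11]=[N:8][C@:10](C)([N:3]=[N:4]2)[C@H:2]1C`. Which bonds are new? C10-C2 forms between the two methyl-bearing carbons, and C7-C5 forms between the hydrogen-bearing ring carbon and the boron-bearing alkene carbon. What is gone? You will find no pair of bonded atoms pulled apart in the drawing; what is lost is multiple bonding. C2-C5 drops to a single bond. C10-N3, C10-N8, N4-C7 and N11-C7 each drop to a single bond, and N3-N4 and N8-N11 each rise to a double bond. C10 and C7 are now bridgeheads of a bicycle, linked by three bridges of two atoms each: N8 and N11, N3 and N4, C2 and C5.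

The geometries come from B3LYP-D3(BJ)/def2-SVP and stay the same at both levels; a reaction energy is the difference between the separate, relaxed molecules of the two sides; the energies are electronic, in the gas phase. For this step the calculation gives a reaction energy of -19.8 kcal/mol at B3LYP-D3(BJ)/def2-SVP and of -23.2 kcal/mol at ωB97M-V/def2-TZVP; that is a shift of -3.4 kcal/mol. For this class (586 counted steps), the shift has a median of -3.8 kcal/mol, eight of ten from -5.1 kcal/mol to -2.7 kcal/mol; this step, one of those counted, lies inside that span. With a further step of this class in hand, the class's rule gives its reaction energy at ωB97M-V/def2-TZVP as the one at B3LYP-D3(BJ)/def2-SVP less 3.8 kcal/mol, usually to within 1.3 kcal/mol, that span's farthest reach from its median; what the margin covers is the shift's spread among the counted steps, not the error of either level. This step by the rule: -19.8 kcal/mol less 3.8 kcal/mol comes to -23.6 kcal/mol, where ωB97M-V/def2-TZVP gives -23.2 kcal/mol, a gap of 0.4 kcal/mol, inside the margin.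

How often such an estimate holds was counted on some computed cases of the class; for further cases it may hold less often.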